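The bonds you have to make and break stand in the reaction as drawn: `CO[C:1]([C+:9](C)[CH:7]=[CH2:4])=[CH2:2]>>CO[C:1]1=[C:9](C)[CH+:7][CH2:4][CH2:2]1`. One bond has to be made, C4-C2, and none has to break outright. Now look at the two drawn double bonds at the ends of the chain: C4-C7 drops to a single bond, and C1-C2 drops to a single bond. What about the rest of the skeleton? C1-C9 rises to a double bond, the formal positive charge stands on C9 on the left and on C7 on the right, and the methoxy group stays on C1. The open chain on the left becomes a ring on the right, and that ring has five atoms.

The step drawn here, read from left to right, is a 4 pi electrocyclic ring closure of a pentadienyl cation.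

So what is open here? How high is the barrier of this step? When you say "the barrier", which number do you mean, given that one saddle point can be quoted in several kinds of energy? And how far apart do those numbers stand?

Let us fix the convention before any number appears: barriers are counted from the reactant at its lowest located minimum; unless something else is named they are given in electronic energy, in the gas phase, at ωB97M-V/def2-TZVP//B3LYP-D3(BJ)/def2-SVP. Start with the bare electronic energy, where the calculation gives a 3.5 kcal/mol barrier in electronic energy above the reactant at its lowest located minimum at ωB97M-V/def2-TZVP//B3LYP-D3(BJ)/def2-SVP in the gas phase. What happens when you include the zero-point energy? The same saddle point then comes with a 3.2 kcal/mol barrier in electronic energy with zero-point energy above the reactant at its lowest located minimum at ωB97M-V/def2-TZVP//B3LYP-D3(BJ)/def2-SVP in the gas phase.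

Now take the enthalpy, and you are looking at a 2.7 kcal/mol barrier in enthalpy above the reactant at its lowest located minimum at ωB97M-V/def2-TZVP//B3LYP-D3(BJ)/def2-SVP in the gas phase. Written as a shift, going from electronic energy to enthalpy at B3LYP-D3(BJ)/def2-SVP in the gas phase moves the barrier, counted from the reactant at its lowest located minimum, by 0.8 kcal/mol, which counts as about the same.

Next comes free energy in its plain harmonic form, where the computed step has a 4.1 kcal/mol barrier in free energy (harmonic, 1 atm) above the reactant at its lowest located minimum at ωB97M-V/def2-TZVP//B3LYP-D3(BJ)/def2-SVP in the gas phase. The low modes are the next thing you can vary, and the treatment after Grimme yields a 3.7 kcal/mol barrier in free energy (low modes after Grimme, 1 atm) above the reactant at its lowest located minimum at ωB97M-V/def2-TZVP//B3LYP-D3(BJ)/def2-SVP in the gas phase.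

That leaves the standard state, so what is it? A standard state is the fixed concentration at which every dissolved species is taken to stand when its free energy is quoted. On that footing, the harmonic treatment comes with a 4.1 kcal/mol barrier in free energy (harmonic, 1 M) above the reactant at its lowest located minimum at ωB97M-V/def2-TZVP//B3LYP-D3(BJ)/def2-SVP in the gas phase. The treatment after Grimme, on the same footing, yields a 3.7 kcal/mol barrier in free energy (low modes after Grimme, 1 M) above the reactant at its lowest located minimum at ωB97M-V/def2-TZVP//B3LYP-D3(BJ)/def2-SVP in the gas phase.

And where does the step lead?

This step has a reaction energy in electronic energy between the minima at the two ends of the path at ωB97M-V/def2-TZVP//B3LYP-D3(BJ)/def2-SVP in the gas phase that comes to -45.0 kcal/mol. The same step has a reaction energy in electronic energy between the minima at the two ends of the path at B3LYP-D3(BJ)/def2-SVP in the gas phase that comes to -40.8 kcal/mol.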